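The bonds to be made and broken in `O=[S@:5](c1cccc(Cl)c1)[O:3][CH2:9][CH:8]=[CH2:6]>>O=[S@@:5](c1cccc(Cl)c1)([CH2:6][CH:8]=[CH2:9])=[O:3]` are two: C6-S5 forms and C9-O3 breaks. The step drawn here, read from left to right, is a [2,3] rearrangement of an allyl sulfinate to an allyl sulfone. The reactant is the sulfinate `[CH2:6]=[CH:8][CH2:9][O:3][S@:5](=O)c1cccc(Cl)c1`: S5 carries a doubly bonded oxygen, a meta-chlorophenyl ring and a single bond to O3, and O3 carries the allyl chain through its methylene carbon C9. In that chain C9 has a single bond to the middle carbon C8, which bears one hydrogen and has a double bond to the terminal methylene carbon C6. The new bond to sulfur is therefore made at the other end of the chain from the oxygen-bearing carbon. At the saddle point the reacting atoms S5, O3, C9, C8 and C6 form a ring of five atoms. In the drawing, C6-C8 drops to a single bond, C8-C9 rises to a double bond, and O3-S5 rises to a double bond. The product is the sulfone `[CH2:9]=[CH:8][CH2:6][S:5](=O)(=[O:3])c1cccc(Cl)c1`, in which S5 bears two doubly bonded oxygens and the new bond to C6, and C9 is a terminal methylene carbon.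

In this class one molecule passes through the saddle point; its barriers here are measured from the reactant at its lowest located minimum, at B3LYP-D3(BJ)/def2-SVP, gas phase, on that level's own geometries and harmonic frequencies. Zero-point energy is what a molecule's vibrations keep at absolute zero; a barrier takes in its change from starting point to saddle point. This step's barrier is 36.4 kcal/mol in electronic energy and 35.4 kcal/mol with zero-point energy: a correction of -1.0 kcal/mol. Among 48 steps of this class the correction runs from -1.4 kcal/mol to -0.9 kcal/mol in four cases of five, with -1.1 kcal/mol as its median; the step told here lies inside that range. For a further step of the class: its electronic barrier less 1.1 kcal/mol, margin 0.3 kcal/mol: enough in at least four of five counted steps. What the median correction gives here, 35.3 kcal/mol, misses the computed 35.4 kcal/mol by 0.1 kcal/mol: inside the margin.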